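Start with the groups around the reacting atoms. In `CO[C:6]1([OH:9])O[CH2:1]1` the carbon C6 sits in a three-membered ring with a ring oxygen and the methylene carbon C1, and it also carries a methoxy group and the hydroxyl group O9-H9. The partner is formaldehyde, `[O:4]=[CH2:2]`, with nothing but hydrogens on C2. The product `CO[C:6](O[CH2:1][CH2:2][OH:4])=[O:9]` is an open chain: a carbonate ester whose chain ends in a free hydroxyl group.

Reading one drawing against the other tells which bonds change. The new bond C1-C2 forms between the ring methylene and the aldehyde carbon. The ring bond C1-C6 breaks, and the small ring is gone. The hydrogen H9 changes owner: O9-H9 breaks and O4-H9 forms. C6-O9 rises to a double bond, and C2-O4 drops to a single bond. At the saddle point the reacting atoms C1, C2, O4, H9, O9 and C6 form a ring of six atoms.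

How high is the barrier, and how does the number depend on the level named beside it? A word on conventions comes in here: unless something else is named, an energy here is an electronic energy at B3LYP-D3(BJ)/def2-SVP in the gas phase, and a barrier is counted from the separated molecules. The saddle point and the minima on both sides were optimised at that level, and the other levels are single points on those structures.

The shifts come before the barriers. For the level that differs only in its dispersion term, in electronic energy in the gas phase, the change from B3LYP-D3(BJ)/def2-SVP to B3LYP/def2-SVP//B3LYP-D3(BJ)/def2-SVP raises the barrier, counted from the separated molecules, by 5.0 kcal/mol. For the remaining level, in electronic energy in the gas phase, the change from B3LYP-D3(BJ)/def2-SVP to ωB97M-V/def2-TZVP//B3LYP-D3(BJ)/def2-SVP raises the barrier, counted from the separated molecules, by 7.1 kcal/mol.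

Now the barriers themselves: keeping the structures of the saddle point and of the minima on both sides as B3LYP-D3(BJ)/def2-SVP gave them, the barrier in electronic energy above the separated molecules in the gas phase is 16.2 kcal/mol at B3LYP-D3(BJ)/def2-SVP, 21.2 kcal/mol at B3LYP/def2-SVP and 23.3 kcal/mol at ωB97M-V/def2-TZVP.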